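`COC(OC)/C(C)=[C:4]1/[CH2:9][C:2](=O)[O:8]1`

Which bonds have to break, and which have to be made? Look for C9-C4 and C2-O8 in the reaction as drawn, `COC(OC)/C(C)=[C:4]1/[CH2:9][C:2](=O)[O:8]1>>COC(OC)C(C)=[C:4]=[O:8].O=[C:2]=[CH2:9]`. As drawn, from left to right, this step is a [2+2] cycloreversion of a 4-alkylidene beta-lactone to two ketenes.

What do you see on the left? One molecule with a four-membered ring of C4, C9, C2 and O8, closed by single bonds. O8 is the ring oxygen, bonded to both C2 and C4. C2 carries a second oxygen outside the ring, as a carbonyl group. C9 is a methylene group with two hydrogens, standing between C2 and C4. And C4? It is joined by a double bond to an unlabelled carbon outside the ring, and that carbon carries a methyl group and a dimethoxymethyl group, whose central carbon holds two methoxy groups and one hydrogen.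

Now, which bonds change? C9-C4 breaks and C2-O8 breaks, and you can see that these two ring bonds share no atom. That leaves two ring bonds standing, C9-C2 and O8-C4. What becomes of them? C9-C2 rises to a double bond, and O8-C4 rises to a double bond. No hydrogen moves.

On the right you have two molecules and no ring. In `[CH2:9]=[C:2]=O`, C2 now bears two double bonds, one to C9 and one to its carbonyl oxygen. In `COC(OC)C(C)=[C:4]=[O:8]`, C4 now bears a double bond to O8 beside the double bond to the carbon with the methyl and dimethoxymethyl groups.

On geometries from B3LYP-D3(BJ)/def2-SVP throughout: electronic energies in the gas phase, with barriers from the reactant at its lowest located minimum. 53.2 kcal/mol at B3LYP/def2-SVP, 51.5 kcal/mol at B3LYP-D3(BJ)/def2-SVP: this step's barrier moves by -1.7 kcal/mol between the two. Among the 42 steps of its class computed alike the median move is -1.3 kcal/mol; between -1.9 kcal/mol and -1.0 kcal/mol lie eight of ten: this step lies inside that span. Add the class's median to a barrier at B3LYP/def2-SVP: in eight of ten or more of these steps the sum lay within 0.6 kcal/mol of the barrier at B3LYP-D3(BJ)/def2-SVP; on a next step of the class allow for as much. On this step itself 53.2 kcal/mol with the median added gives 51.9 kcal/mol, 0.4 kcal/mol from the 51.5 kcal/mol at B3LYP-D3(BJ)/def2-SVP: within that allowance; with nothing added the two barriers lie 1.7 kcal/mol apart; this step is one of the 42 steps counted.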